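Read the two molecules as drawn. In `[CH:4]#[N+:6][NH-:1]` three atoms stand in a row: C4 carries one hydrogen, N6 in the middle bears the formal positive charge, and N1 at the other end carries one hydrogen and the formal negative charge. In `CC(C)C[CH:7]=[CH2:3]` the double bond C7-C3 ends in a methylene group at C3, while C7 carries one hydrogen and the isobutyl chain.

Which bonds must change to reach `CC(C)C[C@H:7]1[CH:4]=[N:6][NH:1][CH2:3]1`? C4-C7 forms and N1-C3 forms. C4-N6 drops to a double bond, and C7-C3 drops to a single bond. The product is a ring of five atoms, with the isobutyl chain on the carbon next to C4 and the methylene carbon next to N1.

What does the saddle point look like? The reacting atoms C4, N6, N1, C3 and C7 form a ring of five atoms there. The saddle point and the minima on both sides of it were optimised at B3LYP-D3(BJ)/def2-SVP in the gas phase; each further level named below is a single point on those structures.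

How high is the barrier, and how does its value depend on the level named beside it? A convention has to be fixed before any energy is given: what follows is electronic energy at B3LYP-D3(BJ)/def2-SVP in the gas phase wherever nothing else is named, with each barrier counted from the separated molecules.

What does the other calculation with the same functional name do to the barrier? In the comparison, set against B3LYP-D3(BJ)/def2-SVP, B3LYP/6-31G(d)//B3LYP-D3(BJ)/def2-SVP raises the barrier, counted from the separated molecules, by 4.2 kcal/mol, both in electronic energy in the gas phase (this shift includes the effect of dropping the dispersion correction).

And the level that comes next in the series? Here, set against B3LYP-D3(BJ)/def2-SVP, PBE0-D3(BJ)/def2-TZVP//B3LYP-D3(BJ)/def2-SVP moves the barrier, counted from the separated molecules, by 0.9 kcal/mol, which counts as about the same, both in electronic energy in the gas phase.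

What of the remaining level? For this one, set against B3LYP-D3(BJ)/def2-SVP, ωB97X-D/6-311+G(d,p)//B3LYP-D3(BJ)/def2-SVP raises the barrier, counted from the separated molecules, by 2.8 kcal/mol, both in electronic energy in the gas phase.

Which barriers stand behind these shifts? Across the four levels, the barrier in electronic energy above the separated molecules in the gas phase, always with the saddle point and the minima on both sides as optimised at B3LYP-D3(BJ)/def2-SVP, comes to 6.0 kcal/mol at B3LYP-D3(BJ)/def2-SVP, 10.2 kcal/mol at B3LYP/6-31G(d), 6.9 kcal/mol at PBE0-D3(BJ)/def2-TZVP and 8.8 kcal/mol at ωB97X-D/6-311+G(d,p).

How does the energy of the ring compare with that of the two separate molecules at the geometry's own level? The calculation finds a -61.8 kcal/mol reaction energy in electronic energy between the separate, relaxed molecules of the two sides at B3LYP-D3(BJ)/def2-SVP in the gas phase. The first single-point level yields a -58.4 kcal/mol reaction energy in electronic energy between the separate, relaxed molecules of the two sides at B3LYP/6-31G(d)//B3LYP-D3(BJ)/def2-SVP in the gas phase. Next in the series stands a -66.8 kcal/mol reaction energy in electronic energy between the separate, relaxed molecules of the two sides at PBE0-D3(BJ)/def2-TZVP//B3LYP-D3(BJ)/def2-SVP in the gas phase. The series closes with a -67.7 kcal/mol reaction energy in electronic energy between the separate, relaxed molecules of the two sides at ωB97X-D/6-311+G(d,p)//B3LYP-D3(BJ)/def2-SVP in the gas phase.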